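Two bonds have to be made and one broken in `C[NH:7][C:5](C)(C)[C:6](O)=[O:3]>>C[NH:7][C@@:6]1(O)[O:3][C:5]1(C)C`: N7-C6 forms, C5-O3 forms and C5-N7 breaks. In this step a carbon-nitrogen bond forms, a carbon-oxygen bond forms, a carbon-nitrogen bond breaks and a carbon-oxygen double bond becomes a single bond; the steps of its class, steps that start from one molecule, taken from two public data sets and computed anew, all share this pattern of bonds between the same elements. Of a structure only the changing bonds, and which of them have an atom in common, decide on membership; 9 non-hydrogen atoms is the largest member's size. The reactant is an open-chain amino acid with a carboxylic acid group and a secondary amine, and it has no ring and no stereocentre as drawn. C5 is its alpha carbon and carries no hydrogen: two methyl groups, the nitrogen N7 and the acid carbon C6 are its four neighbours. N7 carries a methyl group and one hydrogen besides C5. C6 carries a hydroxyl group and the doubly bonded oxygen O3. The nitrogen has to change carbons, so N7 ends up on the acid carbon. O3 takes the place of N7 on C5, and C6-O3 drops to a single bond. The product is an epoxide, with a new three-membered ring of C5, C6 and O3. C5 now bears O3, C6 and its two methyl groups; C6 bears O3, C5, the hydroxyl group and N7, and is drawn as a stereocentre with one configuration. Electronic energies in the gas phase, barriers from the minimum at the reactant end of the path; both levels on geometries from B3LYP-D3(BJ)/def2-SVP. At B3LYP-D3(BJ)/def2-SVP this step's barrier is 71.4 kcal/mol, at ωB97M-V/def2-TZVP 74.2 kcal/mol: a move by +2.8 kcal/mol. For that change the class's median is -2.7 kcal/mol over 109 steps computed alike; eight of ten lie between -5.6 kcal/mol and +1.6 kcal/mol; this step lies over the upper end of that span. A median move of -2.7 kcal/mol is less than the scatter around it: the allowance counts for more than the median; for a next step computed alike expect the barrier at ωB97M-V/def2-TZVP within 4.3 kcal/mol of its barrier at B3LYP-D3(BJ)/def2-SVP plus the class's median: of the steps counted, eight of ten or more bear that out. On this step itself the barrier at B3LYP-D3(BJ)/def2-SVP lies 2.8 kcal/mol from the one at ωB97M-V/def2-TZVP; the median added brings it to 68.7 kcal/mol, 5.5 kcal/mol away: outside the allowance; on this step the median added makes the miss larger, not smaller. The 109 steps counted include this step.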